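The purine core, its chlorinated phenyl rings, the amino link and the piperidine ring keep all their connections on both sides of this step.

`c1(c(cccc1)Cl)-c1n(-c2ccc(Cl)cc2)c2c(c(N[C@@H]3[CH2:3][N:1]([CH2:6]CC3)[C:5]([CH3:4])=[O:2])ncn2)n1`

No bond forms or breaks: this is a turn around the carbon-nitrogen bond of a tertiary amide. The moving part is C5-N1, which joins the acetyl group to the piperidine nitrogen: C5 carries O2 and the methyl carbon C4, while N1 carries the ring methylenes C3 and C6, with C3 next to the ring carbon bearing the amino link. OrbMol v2 (a neural network potential) supplied the structures and energies.

The forecaster saw C5-N1 as a partial double bond, stiffened by the nitrogen lone pair donating into the carbonyl, and judged that turning the acetyl group out of alignment broke that overlap, leaving lost resonance as most of the barrier. With nothing in the gas phase to steady the polar ground state, a moderate barrier seemed likely. At the saddle point N1 was thought to pucker, and the lower of the possible saddles was taken to place the lone pair away from O2, easing dipole repulsion. Methyl C4 then had to pass C3 and C6, but the flexible ring made that clash look mild, perhaps even a relief of strain carried by the untwisted amide. The forecaster also noted that the amino hydrogen might reach toward O2 in the start, steadying it a little and adding slightly to the barrier, while the large heteroaromatic system seemed too remote to matter. The axis was pictured as stretching toward a single bond.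

The side of O2 is held by C3 in the first minimum and by C6 in the second minimum. Barriers count from the starting minimum, in gas-phase electronic energy. The rotation passes over a 14.5 kcal/mol barrier. The barrier belongs to a single initial conformer. The end lies at 0.0 kcal/mol against the start, which counts as level. On the barrier the forecaster gave 15.5 kcal/mol, which is 1.0 kcal/mol too high.

The geometry is best read outward from the moving bond. C5-N1 runs from 1.37 Å through 1.45 Å in the transition state to 1.37 Å. The guess of 1.45 Å for the axis at the transition state met the computed value. The torsions then follow the acetyl group through its turn. The torsion angle O2-C5-N1-C6 reads 61° in the transition structure, against about -175° in the first minimum and about 5° in the second minimum. The torsion angle O2-C5-N1-C3 passes from about -5° through -62° at the saddle point to about 175°. At the transition state C3 and C6 straddle the carbonyl plane and lean toward O2. The nitrogen centre and the remaining bonds at C5 complete the account. The total of the bond angles around N1 reads about 330° at the transition state, against 359° in the first minimum and 359° in the second minimum. C5-O2 is 1.22 Å in the first minimum, 1.20 Å at the saddle point and 1.22 Å in the second minimum. In the first minimum C5-C4 is 1.51 Å, at the transition state 1.50 Å, in the second minimum 1.51 Å. The potential was fitted to ωB97M-V in def2-TZVPD. These figures describe one crossing of the axis. Just one of the two paths over the top was computed.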